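Which way round does the ring close when `C#[N+][CH2-]` meets `C=CC(=O)C(C)(C)C`?

Start with what the drawings give you, before any number. In the first molecule, `[CH:5]#[N+:7][CH2-:4]`, C5 carries one hydrogen and a triple bond to N7, and N7 carries the formal positive charge. N7 is also bonded to C4, a methylene end that carries the formal negative charge. The second molecule, `CC(C)(C)C(=O)[CH:3]=[CH2:2]`, has a double bond between C2 and C3. C2 is a bare terminal methylene. C3 carries one hydrogen and a pivaloyl group, so the carbonyl and its tert-butyl group sit right next to a reacting carbon.

Each molecule therefore offers two reacting ends: C4 and C5 on one side, C2 and C3 on the other. Two pairings are possible, and those are the two paths.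

Path 1 is `[CH:5]#[N+:7][CH2-:4].CC(C)(C)C(=O)[CH:3]=[CH2:2]>>CC(C)(C)C(=O)[C@@H:3]1[CH2:4][N:7]=[CH:5][CH2:2]1`. C5 joins C2 and C4 joins C3, so C5-C2 and C4-C3 are the new bonds, and C2-C3 drops to a single bond.

Path 2 is `[CH:5]#[N+:7][CH2-:4].CC(C)(C)C(=O)[CH:3]=[CH2:2]>>CC(C)(C)C(=O)[C@H:3]1[CH:5]=[N:7][CH2:4][CH2:2]1`. Here C5 joins C3 and C4 joins C2, so C5-C3 and C4-C2 are the new bonds, and C3-C2 drops to a single bond.

Both products are five-membered rings with one nitrogen and one carbon-nitrogen double bond. In `CC(C)(C)C(=O)[C@H:3]1[CH2:2][CH:5]=[N:7][CH2:4]1` the pivaloyl-bearing C3 is bonded to the methylene C4 next to nitrogen. In `CC(C)(C)C(=O)[C@H:3]1[CH:5]=[N:7][CH2:4][CH2:2]1` it is bonded to the imine carbon C5.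

What would one expect from the structures alone? The forecaster reasoned that the highest occupied orbital of the nitrile ylide should lie more strongly on C5 than on C4. The forecaster argued that C2 should have the larger coefficient in the vacant orbital of the enone. The forecaster expected that C5 would therefore go onto C2 and C4 onto C3. The forecaster expected that path 1 would have the lower barrier. It reasoned that the coefficients at C5 and C4 would differ only modestly, and that the gap between the barriers would stay narrow.

What follows is electronic energy at ωB97M-V/def2-TZVP on geometries from B3LYP-D3(BJ)/def2-SVP in the gas phase wherever nothing else is named, with each barrier counted from the separated molecules. On the order of the two paths, the blind forecast that path 1 would have the lower barrier holds: the barrier in electronic energy above the separated molecules at ωB97M-V/def2-TZVP//B3LYP-D3(BJ)/def2-SVP in the gas phase on path 2, 0.9 kcal/mol, is higher than that on path 1, -0.2 kcal/mol. The blind forecast of 2.0 kcal/mol for the gap by which path 1 would lie below the other, both barriers taken in electronic energy above the separated molecules at ωB97M-V/def2-TZVP//B3LYP-D3(BJ)/def2-SVP in the gas phase, came out 0.9 kcal/mol too large, which counts as a hit. Path 1 is favoured over path 2, of the paths computed: the barrier in electronic energy above the separated molecules at ωB97M-V/def2-TZVP//B3LYP-D3(BJ)/def2-SVP in the gas phase of path 1 lies 1.1 kcal/mol below that of path 2.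

Now walk each path to its transition state and look at what sets the two apart. In both transition states the carbonyl group is s-cis to the reacting C2-C3 double bond. Start with the two new bonds on path 1, where C5-C2 at the transition state of path 1, 2.31 Å, is shorter than C4-C3, 2.84 Å. On path 2, C4-C2 at the transition state of path 2, 2.35 Å, is shorter than C5-C3, 2.57 Å.

To go from lengths to bonding, one convention is needed: the bond orders are of Wiberg's kind, in the IAO basis, at B3LYP-D3(BJ)/def2-SVP. How far have the forming bonds come on the two paths? The mean share of their change in bond order that the two forming bonds have made at the transition state of path 2, 22%, and that at the transition state of path 1, 18%, are about the same. How evenly do the two bonds share that change? The synchronicity at the transition state of path 2, 0.75, is larger than that at the transition state of path 1, 0.65. And where do the transition states stand along the way? The transition state is early in both paths.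

That leaves the two products. The reaction energy in electronic energy between the separate, relaxed molecules of the two sides at ωB97M-V/def2-TZVP//B3LYP-D3(BJ)/def2-SVP in the gas phase on path 1, -76.8 kcal/mol, is lower than that on path 2, -75.5 kcal/mol. Last, the barriers can be read with the method that made the geometries: the barrier in electronic energy above the separated molecules at B3LYP-D3(BJ)/def2-SVP in the gas phase on path 2, -1.9 kcal/mol, is higher than that on path 1, -3.3 kcal/mol.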